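Which bonds have to be made and broken in `C/[N+:5]([CH2-:9])=[CH:4]/[C:6](C)=O.CO[C:7](C)=[CH2:3]>>CO[C@@:7]1(C)[C@@H:4]([C:6](C)=O)[N:5](C)[CH2:9][CH2:3]1`, and how high is the barrier of this step?

As drawn, from left to right, this step is a 1,3-dipolar cycloaddition of an azomethine ylide to an alkene.

Two bonds have to be made, C4-C7 and C9-C3, and the drawing shows no bond that breaks. The ylide is a chain of three atoms: C9, a methylene carbon with a formal negative charge; N5, which carries a methyl group and the formal positive charge; and C4, joined to N5 by a double bond. C4 bears one hydrogen and an acetyl group, whose carbonyl carbon is C6. The other molecule is a small enol ether: its double bond joins C3, a terminal methylene carbon, to C7, which bears a methoxy group and a methyl group. C7-C3 drops to a single bond, and the double bond at N5 becomes a single bond as well. What is new in the product is a neutral five-membered ring of N5, C4, C7, C3 and C9, in which C4 and C7 are stereocentres.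

B3LYP-D3(BJ)/def2-SVP, gas phase, for energies, geometries and harmonic frequencies alike; in this class two molecules meet at the saddle point, and both barriers count from the separated molecules. At absolute zero the vibrations still hold energy, the zero-point energy; its change up to the saddle point corrects the electronic barrier. This step has an electronic barrier of 2.7 kcal/mol; with zero-point energy it stands at 4.3 kcal/mol: a correction of +1.6 kcal/mol. 170 steps of the class are counted: their median correction is +1.5 kcal/mol, and four of five run from +1.1 kcal/mol to +1.9 kcal/mol; this step's correction lies inside that range. The rule to carry over: electronic barrier plus 1.5 kcal/mol gives the barrier with zero-point energy, within 0.4 kcal/mol for at least four in five counted steps. Checked on this step itself: 4.2 kcal/mol from the rule, 4.3 kcal/mol from the calculation, a distance of 0.1 kcal/mol, inside the margin.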